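The three-atom partner `[CH:7]#[N+:9][NH-:3]` is a chain of C7, N9 and N3. C7 carries one hydrogen and is drawn with a triple bond to N9, N9 bears the formal positive charge, and N3, with one hydrogen, bears the formal negative charge. The other partner, `CC(=O)[C:1](C)=[CH2:8]`, holds the double bond C1-C8. C1 carries a methyl group and an acetyl group, while C8 is an unsubstituted methylene end. In the product `CC(=O)[C@@:1]1(C)[CH:7]=[N:9][NH:3][CH2:8]1` the carbon end of the chain is joined to the substituted carbon and the nitrogen end to the methylene carbon: C7-C1 forms and N3-C8 forms. In the drawn structures C1-C8 drops to a single bond, and the triple bond between C7 and N9 becomes a double bond. The formal charges on N9 and N3 are gone in the product, and C1, now bonded to four different groups, is a stereocentre. The product ring as drawn has five members. At the saddle point the reacting atoms form a ring of five atoms, and the carbonyl of the acetyl group is s-trans to the C1-C8 double bond.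

The saddle point and the minima on both sides were optimised at B3LYP-D3(BJ)/def2-SVP, and every other level enters as a single point on those structures. Two questions are then open. By how much does the barrier differ when this same set of structures is evaluated at each of the other levels? And what is the barrier at each of them?

The convention comes before any energy: what follows is electronic energy at B3LYP-D3(BJ)/def2-SVP in the gas phase wherever nothing else is named, with each barrier counted from the separated molecules. The shifts are taken one level after another, each counted from the level of the geometries. For the level that keeps the name and the basis set of the geometries' own but leaves out the D3(BJ) term, in electronic energy in the gas phase, the change from B3LYP-D3(BJ)/def2-SVP to B3LYP/def2-SVP//B3LYP-D3(BJ)/def2-SVP raises the barrier, counted from the separated molecules, by 7.0 kcal/mol. Next in the series, in electronic energy in the gas phase, the change from B3LYP-D3(BJ)/def2-SVP to M06-2X/def2-TZVP//B3LYP-D3(BJ)/def2-SVP raises the barrier, counted from the separated molecules, by 4.3 kcal/mol. For the remaining level, in electronic energy in the gas phase, the change from B3LYP-D3(BJ)/def2-SVP to ωB97X-D/def2-SVP//B3LYP-D3(BJ)/def2-SVP raises the barrier, counted from the separated molecules, by 2.6 kcal/mol.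

The barriers themselves come in the same order. The starting value is a barrier of 2.7 kcal/mol in electronic energy above the separated molecules at B3LYP-D3(BJ)/def2-SVP in the gas phase. The single point with the D3(BJ) term left out yields a barrier of 9.6 kcal/mol in electronic energy above the separated molecules at B3LYP/def2-SVP//B3LYP-D3(BJ)/def2-SVP in the gas phase. The calculation then finds a barrier of 7.0 kcal/mol in electronic energy above the separated molecules at M06-2X/def2-TZVP//B3LYP-D3(BJ)/def2-SVP in the gas phase. The series closes with a barrier of 5.3 kcal/mol in electronic energy above the separated molecules at ωB97X-D/def2-SVP//B3LYP-D3(BJ)/def2-SVP in the gas phase.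

The reaction energies, again in this order, begin with a reaction energy of -59.0 kcal/mol in electronic energy between the separate, relaxed molecules of the two sides at B3LYP-D3(BJ)/def2-SVP in the gas phase. After it stands a reaction energy of -52.4 kcal/mol in electronic energy between the separate, relaxed molecules of the two sides at B3LYP/def2-SVP//B3LYP-D3(BJ)/def2-SVP in the gas phase. The third entry is a reaction energy of -61.2 kcal/mol in electronic energy between the separate, relaxed molecules of the two sides at M06-2X/def2-TZVP//B3LYP-D3(BJ)/def2-SVP in the gas phase. The fourth is a reaction energy of -68.2 kcal/mol in electronic energy between the separate, relaxed molecules of the two sides at ωB97X-D/def2-SVP//B3LYP-D3(BJ)/def2-SVP in the gas phase.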